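Student: How far have the two new ring bonds come when this reaction reaches its transition state, and what does getting there cost?

Tutor: Let us begin with the drawing and leave the numbers aside for a while. The reaction is `c1ccc([C:9]#[N+:6][CH2-:8])cc1.C[C:5]#[C:3]c1ncco1>>C[C:5]1=[C:3](c2ncco2)[C:9](c2ccccc2)=[N:6][CH2:8]1`. As drawn, from left to right, this step is a 1,3-dipolar cycloaddition of a nitrile ylide to an alkyne. Partner A is `[CH2-:8][N+:6]#[C:9]c1ccccc1`, which bears N6, C8 and C9, and partner B is `C[C:5]#[C:3]c1ncco1`, which bears C3 and C5.

Now read the atoms. In partner A, C9 carries the phenyl ring and is triply bonded to N6, and N6 is bonded to the methylene end C8. The formal charges are positive on N6 and negative on C8. In partner B, C3 carries a five-membered ring containing nitrogen and oxygen, while C5 carries a methyl group. C3 and C5 are joined by a triple bond.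

On the product side, C9-C3 forms and C8-C5 forms, while C3-C5 and C9-N6 each drop to a double bond. The product is drawn with a five-membered ring. Several things are open. How close are the reacting atoms at the saddle point? How much bonding exists there? Which partner gives up charge? How high is the climb, and where does the step end?

Take the geometry. The saddle point, with a single imaginary frequency of 316i cm-1, has 2.50 Å for C9-C3 and 2.43 Å for C8-C5 at the transition state. For scale, the finished ring has C9-C3 measuring 1.49 Å at the product end of the path and C8-C5 measuring 1.50 Å.

Next comes the bonding. Here, by bond order is meant the Wiberg bond order in the IAO basis, by charge the IAO charge, at B3LYP-D3(BJ)/def2-SVP. The new links carry a bond order of 0.16 for C9-C3 at the transition state and a bond order of 0.22 for C8-C5. Among the bonds already present, the same structure has a bond order of 2.50 for C3-C5 and a bond order of 1.43 for C8-N6. C9-C3 has covered 15% of the way to its product bond order, and C8-C5 has covered 22% of the way to its product bond order. The two forming bonds have made 18% of their change in bond order on average.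

Where does that place the saddle point between reactant and product? The transition state is early, and the path has a single stage.

Which way does charge move between the partners? Partner A has given up 0.16 e of charge at the transition state, and partner B has taken up 0.16 e of charge at the transition state. On the orbital side, the gap from the HOMO of partner A to the LUMO of partner B at B3LYP-D3(BJ)/def2-SVP, 4.4 eV, is smaller than the gap from the HOMO of partner B to the LUMO of partner A at B3LYP-D3(BJ)/def2-SVP, 4.9 eV.

Now for the cost you asked about. The level is ωB97M-V/def2-TZVP//B3LYP-D3(BJ)/def2-SVP in the gas phase and the energies are given in electronic energy, unless something else is named; a barrier is counted from the complex of the two partners. The calculation gives a barrier in electronic energy above the complex of the two partners at ωB97M-V/def2-TZVP//B3LYP-D3(BJ)/def2-SVP in the gas phase that comes to 12.5 kcal/mol.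

Where does the step end? For the step as a whole, the computed result is a reaction energy in electronic energy between the minima at the two ends of the path at ωB97M-V/def2-TZVP//B3LYP-D3(BJ)/def2-SVP in the gas phase that comes to -90.7 kcal/mol.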